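Bonds to make and break in `FC(F)(F)/[N:3]=[CH:7]/[O:5][c:8]1ccccc1>>FC(F)(F)[N:3]([CH:7]=[O:5])[c:8]1ccccc1`: C8-N3 forms, C8-O5 breaks. As drawn, from left to right, this step is a Chapman rearrangement.

The left side, `FC(F)(F)/[N:3]=[CH:7]/[O:5][c:8]1ccccc1`, is one neutral molecule, an aryl imidate: the phenyl ring is tied to O5 through its ring carbon C8, and N3 is an imine nitrogen with two neighbours. The right side, `[O:5]=[CH:7][N:3]([c:8]1ccccc1)C(F)(F)F`, is also one neutral molecule, a formamide, and an isomer of the left side: every atom of the one is found in the other. N3 there is an amide nitrogen with three neighbours, and O5 is a carbonyl oxygen with C7 as its one neighbour. O5 and N3 are both bonded to C7 on both sides, which puts the atom that C8 lets go and the atom that C8 takes up one atom apart. C7-N3 drops to a single bond. O5-C7 rises to a double bond. At N3 sits the trifluoromethyl group, three fluorines on one carbon. C7 carries a single hydrogen, and that hydrogen is what makes the right side a formamide. The phenyl ring has no substituent other than its link at C8.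

The geometries, the harmonic frequencies and the energies all come from one level, B3LYP-D3(BJ)/def2-SVP in the gas phase; the class is one in which one molecule becomes another; both reaction energies are taken between the reactant and the product, each at its lowest located minimum, the reactant side's energy being taken off the product side's; 298.15 K, every species an ideal gas at 1 atm. In electronic energy the reaction energy is -13.4 kcal/mol, in free energy -12.9 kcal/mol: this step's correction comes to +0.5 kcal/mol. The number of molecules stays the same, so translation and nearly all rotation carry over: the entropy term alone comes to +0.5 kcal/mol. Class aside, over 14,077 computed steps in which one molecule becomes another, none larger than 26 non-hydrogen atoms, the middle one of the corrections is 0.0 kcal/mol; four in five stay between -1.7 kcal/mol and +2.8 kcal/mol; for a step whose class is not counted, that gives: the electronic reaction energy as it stands, margin 2.8 kcal/mol. In this class by itself 151 steps are counted: a median correction of +1.0 kcal/mol, with four in five from +0.4 kcal/mol to +1.9 kcal/mol; this step's own correction lies inside that range. For a further step of the class: add 1.0 kcal/mol to its electronic reaction energy to obtain the one in free energy; margin 0.9 kcal/mol, as far as that range reaches from the median; a margin here is on the correction alone, not on the reaction energy's own accuracy. Worked on this step, the rule by the count of molecules keeps -13.4 kcal/mol; computed: -12.9 kcal/mol; 0.5 kcal/mol apart, inside the count's margin of 2.8 kcal/mol. The class's rule yields -13.4 kcal/mol plus 1.0 kcal/mol, that is -12.4 kcal/mol, and leaves 0.5 kcal/mol to the computed -12.9 kcal/mol: inside the class's margin of 0.9 kcal/mol; the two estimates are equally close.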